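Rings first. `CCCNC(=O)c1n[n:2][c:6]2c(cc[cH:5][c:1]2-[c:3]2[c:7]([CH3:4])ccc[c:8]2C)c1N`, molecule A, has a benzene ring fused to a six-membered ring holding N2 and a second nitrogen, and C1 of the benzene part is bonded to C3 of a separate benzene ring. The nitrogen-bearing ring also carries an amino group and a propyl amide. `Cc1noc(C)c1-c1cc2nccc[c:13]2[c:10](-[c:14]2[c:9]([CH3:12])no[c:11]2C)[cH:15]1`, molecule B, has a six-membered carbon ring fused to a six-membered ring with one nitrogen, and C10 of the carbon ring is bonded to C14 of a five-membered ring holding oxygen and nitrogen side by side. A second copy of that five-membered ring sits at the far edge of the carbon ring.

Which of the two has the higher barrier, you ask? In each the step is a turn about the bond between two aromatic rings, through the plane. Start and end are drawn alike in both. A neural network potential, OrbMol v2, did the calculation.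

Now read the neighbours of each axis. Of the four atoms beside the axis of molecule A, C5 bears a hydrogen, C6 belongs to a fused ring, C7 bears a methyl group and C8 bears a methyl group. Next to the axis of molecule B, C11 bears a methyl group, C9 bears a methyl group, C15 bears a hydrogen and C13 belongs to a fused ring. Alike in both is the pattern: a fused ring pair on one side, a single ring with methyl groups on the other. Different at the axis is the methyl-bearing ring, six-membered in molecule A and five-membered in molecule B, and the fusion carbon, where C6 carries N2 and C13 carries a ring carbon with its hydrogen.

Follow the turn itself. Going through the plane brings C6 of molecule A past C7 and C5 past C8. The twist of one ring against the other of molecule A goes from about 80° in the first minimum to 10° at the transition state and to about 80° in the second minimum. Where C6 of molecule A passes C7, N2···H4 closes to 2.35 Å at the transition state. Going through the plane brings C9 of molecule B past C15 and C11 past C13. The twist of one ring against the other of molecule B goes from about 60° in the first minimum to 8° at the transition state and to about 65° in the second minimum. On the edge where C9 of molecule B faces C15, the closest contact at the transition state is H12···H15 at 1.96 Å.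

Gas-phase electronic energy is meant, and barriers count from the start. The calculation gives a 34.1 kcal/mol barrier for molecule A. Each barrier comes from one starting conformer only. Start and end of molecule A differ by 0.1 kcal/mol and count as level. The second profile shows a climb of 16.9 kcal/mol to the saddle point for molecule B. 0.2 kcal/mol parts the two ends of molecule B, which count as level. In each molecule one way over the top was computed, and more may exist.

Now your answer. Molecule A has the higher barrier, 17.2 kcal/mol above that of molecule B. Keep the whole of each drawing in view when you read that gap. The molecules differ far from the axis too, and the barriers include those differences. Last comes the source of these energies. The potential learned from ωB97M-V/def2-TZVPD.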